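`C/[CH:4]=[CH:7]/[CH:9]=[CH2:5].O=C1C=C(Cl)C(=O)[CH:2]=[CH:1]1`

I start with the drawn atoms. The quinone `O=C1[CH:1]=[CH:2]C(=O)C(Cl)=C1` has two double bonds in its ring. One of them carries a chlorine. The other is C1-C2, and its two carbons bear only hydrogens. C1 and C2 each sit beside a carbonyl carbon. The chlorine-bearing carbon is joined to the carbonyl carbon beside C2, and it is no reacting atom.

Now the other partner. The diene has four reacting carbons in a chain: C4, C7, C9, C5. C5 is a bare methylene end. C7 and C9 bear only hydrogens. C4 bears the group that changes from member to member. For the methyl member the whole reaction is `C/[CH:4]=[CH:7]/[CH:9]=[CH2:5].O=C1C=C(Cl)C(=O)[CH:2]=[CH:1]1>>C[C@@H:4]1[CH:7]=[CH:9][CH2:5][C@@H:1]2C(=O)C=C(Cl)C(=O)[C@H:2]12`.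

I commit to the bond changes. Two bonds form, C5-C1 and C4-C2. The reacting atoms close a ring of six atoms: C4, C7, C9, C5, C1, C2. C9-C7 rises to a double bond. C5-C9, C7-C4 and C1-C2 each drop to a single bond. In the product `C[C@@H:4]1[CH:7]=[CH:9][CH2:5][C@@H:1]2C(=O)C=C(Cl)C(=O)[C@H:2]12` the new ring shares C1-C2 with the old quinone ring. The chlorine and both carbonyl groups stay where they were drawn.

What differs? Only the group on C4. The four dienes are `[CH2:5]=[CH:9]/[CH:7]=[CH:4]/C`, `[CH2:5]=[CH:9]/[CH:7]=[CH:4]/Br`, `[CH2:5]=[CH:9]/[CH:7]=[CH:4]/F` and `[CH2:5]=[CH:9]/[CH:7]=[CH:4]/C(F)(F)F`, named the methyl, bromo, fluoro and trifluoromethyl members. That group stands directly on a reacting atom, at one end of the new bond C4-C2. C5 bears no such group, so the two new bonds differ at the diene end. I can sort the members by the atom bonded to C4. In the bromo and fluoro members it is a halogen. In the methyl and trifluoromethyl members it is a carbon, which carries three hydrogens in one case and three fluorines in the other.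

Now for what one would expect from these structures. The forecaster reasoned that the quinone would be the electron-poor partner and that the barrier would turn on how well each diene could donate into it. The forecaster thought the methyl group would be a small, mild donor and would give the easiest case. Bromine should come second, with lone pairs that would donate and a soft surface that could sit near the carbonyl region. Fluorine should be slower than bromine, with what the forecaster mistook for weaker lone-pair donation (fluorine is in fact the stronger π donor of the two) and with a hard surface that should add repulsion near the carbonyl oxygens. The forecaster expected the highest barrier from the trifluoromethyl group; it reasoned that this group would have no lone pairs to donate and would be the largest of the four at C4. The forecaster concluded that the barriers would climb from methyl through bromo and fluoro to trifluoromethyl.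

Now I need energies, and a scale for them. Energies are given in electronic energy at ωB97M-V/def2-TZVP//B3LYP-D3(BJ)/def2-SVP in the gas phase, unless something else is named, and a barrier is counted from the separated molecules. The blind forecast that the barriers would rise in the order the methyl member, the bromo member, the fluoro member and the trifluoromethyl member holds as far as the calculation tells them apart: in rising order of the barrier in electronic energy above the separated molecules at ωB97M-V/def2-TZVP//B3LYP-D3(BJ)/def2-SVP in the gas phase: the methyl member, 10.7 kcal/mol; the fluoro member, 13.3 kcal/mol, and the bromo member, 13.5 kcal/mol, about the same; the trifluoromethyl member, 15.6 kcal/mol. Across the four I am looking at a range of 4.9 kcal/mol between the lowest and the highest value of the barrier in electronic energy above the separated molecules at ωB97M-V/def2-TZVP//B3LYP-D3(BJ)/def2-SVP in the gas phase in the series.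

I have one barrier per member. What else changes along the series? I will ask about one quantity at a time, and I will not jump between them.

Reaction energy comes first. In rising order of the reaction energy in electronic energy between the separate, relaxed molecules of the two sides at ωB97M-V/def2-TZVP//B3LYP-D3(BJ)/def2-SVP in the gas phase: the fluoro member, -45.5 kcal/mol; the bromo member, -44.4 kcal/mol; the methyl member, -42.3 kcal/mol, and the trifluoromethyl member, -42.3 kcal/mol, about the same. Does the reaction energy go along with the barrier here?

Among the four members, in two of the four pairs that differ in both, the lower barrier in electronic energy above the separated molecules at ωB97M-V/def2-TZVP//B3LYP-D3(BJ)/def2-SVP in the gas phase goes with the lower reaction energy between the separate, relaxed molecules of the two sides, in the other two with the higher: the two do not go one way together; in one further pair the barrier differs though the reaction energy does not.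

Now the charges, and the terms come with them: by bond order is meant the Wiberg bond order in the IAO basis, by charge the IAO charge, at B3LYP-D3(BJ)/def2-SVP. The atom to ask about is C4, the one bearing the group. In rising order of the charge on C4 at the transition state: the bromo member, -0.18 e, and the trifluoromethyl member, -0.16 e, about the same; the methyl member, -0.06 e; the fluoro member, 0.20 e. Does the charge on C4 go along with the barrier?

Among the four members, in three of the four pairs that differ in both, the lower barrier in electronic energy above the separated molecules at ωB97M-V/def2-TZVP//B3LYP-D3(BJ)/def2-SVP in the gas phase goes with the more positive charge on C4 at the transition state, in the other one with the more negative; in one further pair the barrier differs though that charge does not.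

Now the two new bonds at the transition state. The transition state is early in all four members. I take the members in the order I have used so far. C4-C2 at the transition state of the methyl member, 2.51 Å, is longer than C5-C1, 2.00 Å, and C5-C1 is further along than C4-C2 at the transition state of the methyl member. C4-C2 at the transition state of the bromo member, 2.39 Å, is longer than C5-C1, 2.07 Å, and at the transition state of the bromo member, C4-C2 is less advanced than C5-C1. Turning to fluorine, C5-C1 at the transition state of the fluoro member, 2.14 Å, is shorter than C4-C2, 2.33 Å. With three fluorines on the carbon at C4, C4-C2 at the transition state of the trifluoromethyl member, 2.30 Å, is longer than C5-C1, 2.17 Å.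

I keep the bond at the substituted end and line it up across all four. In rising order of the length of C4-C2 at the transition state: the trifluoromethyl member, 2.30 Å, and the fluoro member, 2.33 Å, about the same; the bromo member, 2.39 Å; the methyl member, 2.51 Å. Does the C4-C2 distance at the transition state go along with the barrier?

Among the four members, in every pair that differs in both, the lower barrier in electronic energy above the separated molecules at ωB97M-V/def2-TZVP//B3LYP-D3(BJ)/def2-SVP in the gas phase goes with the longer C4-C2 distance at the transition state; in one further pair the barrier differs though that distance does not.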